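Before any number is trusted, it pays to see what the drawing alone fixes. The reactant `c1ccc(O[C:9]#[C:7][CH2:3][O:2][CH:4]=[CH2:8])cc1` carries a phenoxy group on C9, one end of a triple bond whose other end, C7, is joined to the methylene carbon C3. C3 hangs on the ether oxygen O2, and O2 bears a vinyl group made of C4 and the terminal methylene C8. The product `c1ccc(O[C:9]([CH2:8][CH:4]=[O:2])=[C:7]=[CH2:3])cc1` keeps the phenoxy group on C9, but C9 now holds a chain that ends in an aldehyde.

What has to change to get from one drawing to the other? C8-C9 forms and O2-C3 breaks. C4-O2 rises to a double bond, and so does C3-C7. C8-C4 drops to a single bond. C7-C9, drawn triple in the reactant, is drawn double in the product, where C9, C7 and C3 make up an allene. At the saddle point the reacting atoms form a ring of six atoms: C9, C7, C3, O2, C4 and C8.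

So much for the bookkeeping of bonds. How high is the saddle point above the reactant, and what does the step give back? A convention is needed before any energy means anything: energies are given in electronic energy at B3LYP-D3(BJ)/def2-SVP in the gas phase, unless something else is named, and a barrier is counted from the reactant at its lowest located minimum. The saddle point and the minima on both sides were optimised at B3LYP-D3(BJ)/def2-SVP. For these structures the optimisation yields a barrier in electronic energy above the reactant at its lowest located minimum at B3LYP-D3(BJ)/def2-SVP in the gas phase that comes to 25.6 kcal/mol. The other side of the step is settled by a reaction energy in electronic energy between the separate, relaxed molecules of the two sides at B3LYP-D3(BJ)/def2-SVP in the gas phase that comes to -27.5 kcal/mol.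

A sceptic now asks how much of that barrier belongs to the molecule and how much to the level chosen. What do other levels say as single points on the same optimised structures? Take the same family of names to begin with. Here set against B3LYP-D3(BJ)/def2-SVP, B3LYP/6-31G(d)//B3LYP-D3(BJ)/def2-SVP moves the barrier, counted from the reactant at its lowest located minimum, by 0.6 kcal/mol, which counts as about the same, both in electronic energy in the gas phase. With the triple-zeta basis, set against B3LYP-D3(BJ)/def2-SVP, B3LYP-D3(BJ)/def2-TZVP//B3LYP-D3(BJ)/def2-SVP moves the barrier, counted from the reactant at its lowest located minimum, by 0.8 kcal/mol, which counts as about the same, both in electronic energy in the gas phase.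

What of a different functional name with the geometry's own basis set? In that case set against B3LYP-D3(BJ)/def2-SVP, PBE0-D3(BJ)/def2-SVP//B3LYP-D3(BJ)/def2-SVP moves the barrier, counted from the reactant at its lowest located minimum, by 0.2 kcal/mol, which counts as about the same, both in electronic energy in the gas phase.

Two range-separated names remain to be asked. For one of them, set against B3LYP-D3(BJ)/def2-SVP, ωB97M-V/def2-TZVP//B3LYP-D3(BJ)/def2-SVP raises the barrier, counted from the reactant at its lowest located minimum, by 3.2 kcal/mol, both in electronic energy in the gas phase. For the other, set against B3LYP-D3(BJ)/def2-SVP, ωB97X-D/6-311+G(d,p)//B3LYP-D3(BJ)/def2-SVP raises the barrier, counted from the reactant at its lowest located minimum, by 3.3 kcal/mol, both in electronic energy in the gas phase. The reaction energy deserves the same question there, and the single points on the same geometries return a reaction energy in electronic energy between the separate, relaxed molecules of the two sides at ωB97X-D/6-311+G(d,p)//B3LYP-D3(BJ)/def2-SVP in the gas phase that comes to -28.1 kcal/mol.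

What does the whole series look like side by side? Set out in one row, the barrier in electronic energy above the reactant at its lowest located minimum in the gas phase, always with the saddle point and the minima on both sides as optimised at B3LYP-D3(BJ)/def2-SVP, comes to 25.6 kcal/mol at B3LYP-D3(BJ)/def2-SVP, 25.0 kcal/mol at B3LYP/6-31G(d), 24.7 kcal/mol at B3LYP-D3(BJ)/def2-TZVP, 25.8 kcal/mol at PBE0-D3(BJ)/def2-SVP, 28.8 kcal/mol at ωB97M-V/def2-TZVP and 28.9 kcal/mol at ωB97X-D/6-311+G(d,p).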